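The bonds that have to be made and broken go by their labels in `COC[C:1]1=[CH:6][C@H:4]2O[C@@H:9]1[CH:3]=[CH:5]2>>COC[C:1]#[CH:6].o1[cH:4][cH:5][cH:3][cH:9]1`, and the two at issue are C4-C6 and C9-C1.

As drawn, from left to right, this step is a retro-Diels-Alder loss of an alkyne from a 7-oxanorbornadiene to a furan.

What is the reactant? Its six-membered carbon ring runs C1, C6, C4, C5, C3, C9, and one oxygen bridges C4 and C9, which closes two five-membered rings, each holding that oxygen. The six-membered ring has two carbon-carbon double bonds, C1-C6 and C5-C3.

What sits at the reacting atoms? C1 carries the methoxymethyl group. C6, C4 and C9 each carry one hydrogen.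

What stands on the product side? One molecule is the alkyne `[CH:6]#[C:1]COC`, with the hydrogen on C6 and the methoxymethyl group on C1. The other is the unsubstituted furan `[cH:3]1[cH:5][cH:4]o[cH:9]1`, a five-membered ring of the oxygen with C4, C5, C3 and C9.

Which bonds change? C4-C6 and C9-C1 break, and no new pair of atoms is joined. C1-C6 is a triple bond in the alkyne. C4-C5 and C3-C9 each rise to a double bond, and C5-C3 drops to a single bond.

By reaction energy is meant the difference between the separate, relaxed molecules of the two sides; all energies are electronic energies in the gas phase; one set of geometries, optimised at B3LYP-D3(BJ)/def2-SVP, serves both levels. For this step the calculation gives a reaction energy of 6.9 kcal/mol at B3LYP/def2-SVP and of 13.9 kcal/mol at B3LYP-D3(BJ)/def2-SVP; the shift is +7.0 kcal/mol. In this class, with 242 steps counted, the median shift is +7.0 kcal/mol, with eight of ten between +5.5 kcal/mol and +10.2 kcal/mol; this step is among those counted and lies inside that span. On a further step of the class, its reaction energy at B3LYP/def2-SVP plus 7.0 kcal/mol stands for the one at B3LYP-D3(BJ)/def2-SVP; the margin is 3.2 kcal/mol (how far the span above reaches from its median); the margin tells how well the one level can stand in for the other in this class, not how accurate either is. On this step 6.9 kcal/mol plus 7.0 kcal/mol gives 13.9 kcal/mol, which is the value computed at B3LYP-D3(BJ)/def2-SVP to the tenth.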